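Between `O=C1CC[N+:1](=[CH2:3])[N-:6]1` and `CC(C)O[CH:5]=[CH2:9]`, two new bonds have to be made: C3 and N6 of the dipole each take one of the alkene carbons, either C5, which bears the isopropoxy group, or C9, the methylene end. C3-N1 drops to a single bond, and the carbon-carbon double bond C5-C9 drops to a single bond as well.

Which alkene carbon goes to which end of the dipole? One pairing makes C3-C9 and N6-C5, drawn as `O=C1CC[N+:1](=[CH2:3])[N-:6]1.CC(C)O[CH:5]=[CH2:9]>>CC(C)O[C@@H:5]1[N:6]2C(=O)CC[N:1]2[CH2:3][CH2:9]1`, and C5 ends up bonded to nitrogen. The other pairing makes C3-C5 and N6-C9, drawn as `O=C1CC[N+:1](=[CH2:3])[N-:6]1.CC(C)O[CH:5]=[CH2:9]>>CC(C)O[C@H:5]1[CH2:3][N:1]2CCC(=O)[N:6]2[CH2:9]1`, and C5 ends up bonded to carbon. Each pairing also comes in an exo and an endo shape, named for the isopropoxy group. That gives four paths from the same two molecules: the exo substituted carbon at nitrogen path gives `CC(C)O[C@H]1CCN2CCC(=O)N12`, the endo substituted carbon at nitrogen path gives `CC(C)O[C@@H]1CCN2CCC(=O)N12`, the exo substituted carbon at carbon path gives `CC(C)O[C@H]1CN2CCC(=O)N2C1`, and the endo substituted carbon at carbon path gives `CC(C)O[C@@H]1CN2CCC(=O)N2C1`. Within each pairing the exo and endo products as drawn are mirror images, and each path gives both, as a racemate. How far have the new bonds come at each transition state, how high is each barrier, and what sets the transition states apart?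

Start with the geometry of the four saddle points. The bond orders are of Wiberg's kind, in the IAO basis and the charges are IAO charges, at B3LYP-D3(BJ)/def2-SVP. The exo substituted carbon at nitrogen path shows C3-C9 at 2.15 Å and N6-C5 at 2.45 Å at the transition state of the exo substituted carbon at nitrogen path, and at the transition state of the exo substituted carbon at nitrogen path, N6-C5 is less advanced than C3-C9. The endo substituted carbon at nitrogen path shows C3-C9 at 2.08 Å and N6-C5 at 2.48 Å at the transition state of the endo substituted carbon at nitrogen path, and C3-C9 is further along than N6-C5 at the transition state of the endo substituted carbon at nitrogen path. On the other pairing, the optimised structures have C3-C5 at 2.10 Å and N6-C9 at 2.17 Å at the transition state of the exo substituted carbon at carbon path, and C3-C5 at 2.11 Å and N6-C9 at 2.24 Å at the transition state of the endo substituted carbon at carbon path.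

Where along its path does each saddle point stand? The transition state of the exo substituted carbon at nitrogen path is early, and the transition state of the endo substituted carbon at nitrogen path is early. The transition state of the endo substituted carbon at carbon path is early, while the transition state of the exo substituted carbon at carbon path is central.

How high are the barriers? Now the energies: what follows is electronic energy at ωB97M-V/def2-TZVP on geometries from B3LYP-D3(BJ)/def2-SVP in the gas phase, with each barrier counted from the separated molecules, wherever nothing else is named. In rising order of the barrier in electronic energy above the separated molecules at ωB97M-V/def2-TZVP//B3LYP-D3(BJ)/def2-SVP in the gas phase: the exo substituted carbon at nitrogen path, 4.3 kcal/mol; the endo substituted carbon at nitrogen path, 7.1 kcal/mol; the endo substituted carbon at carbon path, 14.1 kcal/mol; the exo substituted carbon at carbon path, 15.7 kcal/mol.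

Within the nitrogen pairing, the exo substituted carbon at nitrogen path is favoured over the endo substituted carbon at nitrogen path, of the paths computed. For that pair, the barrier in electronic energy above the separated molecules at ωB97M-V/def2-TZVP//B3LYP-D3(BJ)/def2-SVP in the gas phase of the exo substituted carbon at nitrogen path lies 2.8 kcal/mol below that of the endo substituted carbon at nitrogen path. Set against a path of the carbon pairing, the barrier in electronic energy above the separated molecules at ωB97M-V/def2-TZVP//B3LYP-D3(BJ)/def2-SVP in the gas phase of the exo substituted carbon at nitrogen path lies 9.8 kcal/mol below that of the endo substituted carbon at carbon path. The other path of that pairing comes in as well: the barrier in electronic energy above the separated molecules at ωB97M-V/def2-TZVP//B3LYP-D3(BJ)/def2-SVP in the gas phase of the exo substituted carbon at nitrogen path lies 11.4 kcal/mol below that of the exo substituted carbon at carbon path.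

Beside these barriers stand those of the geometry calculation. The exo substituted carbon at nitrogen path has a barrier of -1.4 kcal/mol in electronic energy above the separated molecules at B3LYP-D3(BJ)/def2-SVP in the gas phase on the exo substituted carbon at nitrogen path, and the endo substituted carbon at nitrogen path has a barrier of 1.1 kcal/mol in electronic energy above the separated molecules at B3LYP-D3(BJ)/def2-SVP in the gas phase on the endo substituted carbon at nitrogen path. The exo substituted carbon at carbon path has a barrier of 11.0 kcal/mol in electronic energy above the separated molecules at B3LYP-D3(BJ)/def2-SVP in the gas phase on the exo substituted carbon at carbon path, and the endo substituted carbon at carbon path has a barrier of 9.5 kcal/mol in electronic energy above the separated molecules at B3LYP-D3(BJ)/def2-SVP in the gas phase on the endo substituted carbon at carbon path.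

What do the two alkene carbons carry at the saddle points? The exo substituted carbon at nitrogen path shows a charge of 0.13 e on C5 at the transition state of the exo substituted carbon at nitrogen path and a charge of -0.37 e on C9. The endo substituted carbon at nitrogen path shows a charge of 0.12 e on C5 at the transition state of the endo substituted carbon at nitrogen path and a charge of -0.36 e on C9. The exo substituted carbon at carbon path shows a charge of 0.03 e on C5 at the transition state of the exo substituted carbon at carbon path and a charge of -0.28 e on C9. The endo substituted carbon at carbon path shows a charge of 0.02 e on C5 at the transition state of the endo substituted carbon at carbon path and a charge of -0.27 e on C9.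

The products of the two pairings differ too, and the calculation compares them with the separated molecules: in rising order of the reaction energy in electronic energy between the separate, relaxed molecules of the two sides at ωB97M-V/def2-TZVP//B3LYP-D3(BJ)/def2-SVP in the gas phase: the exo substituted carbon at nitrogen path, -47.6 kcal/mol, and the endo substituted carbon at nitrogen path, -46.8 kcal/mol, about the same; the endo substituted carbon at carbon path, -41.7 kcal/mol; the exo substituted carbon at carbon path, -40.4 kcal/mol. Within each pairing, the gap between the mirror-image products can only come from the conformers computed. Does the reaction energy go along with the barrier here? Among the four paths, in every pair that differs in both, the lower barrier in electronic energy above the separated molecules at ωB97M-V/def2-TZVP//B3LYP-D3(BJ)/def2-SVP in the gas phase goes with the lower reaction energy between the separate, relaxed molecules of the two sides; in one further pair the barrier differs though the reaction energy does not.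

Now the charge on N6. In rising order of the charge on N6 at the transition state: the exo substituted carbon at nitrogen path, -0.36 e, and the endo substituted carbon at nitrogen path, -0.35 e, about the same; the endo substituted carbon at carbon path, -0.29 e, and the exo substituted carbon at carbon path, -0.28 e, about the same. Does that charge go along with the barrier here? Among the four paths, in every pair that differs in both, the lower barrier in electronic energy above the separated molecules at ωB97M-V/def2-TZVP//B3LYP-D3(BJ)/def2-SVP in the gas phase goes with the more negative charge on N6 at the transition state; in two further pairs the barrier differs though that charge does not.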